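`CC[N-:4]/[N+:9](C)=[N:1]/C.Br[C:2]#[CH:8]`

The ring in which the bonds change holds five atoms: N4, N9 and N1 from the nitrogen chain, C2 and C8 from the alkyne, as the labels in `CC[N-:4]/[N+:9](C)=[N:1]/C.Br[C:2]#[CH:8]>>CC[N:4]1[N:9](C)[N:1](C)[C:2](Br)=[CH:8]1` mark them. In `CC[N-:4]/[N+:9](C)=[N:1]/C` the chain runs from N4, which carries the ethyl group and a formal negative charge, through N9, which carries a methyl group and a formal positive charge, to N1, which carries another methyl group and is double-bonded to N9. In `Br[C:2]#[CH:8]` a triple bond joins C2, which bears the bromine, to C8, which bears the hydrogen. The new bond N1-C2 joins the methyl-bearing end of the chain to the bromine-bearing carbon. The new bond N4-C8 joins the ethyl-bearing end to the carbon with the hydrogen, and the ring closes. In `CC[N:4]1[CH:8]=[C:2](Br)[N:1](C)[N:9]1C` N1-N9 has dropped to a single bond, C2-C8 is a double bond, and no atom carries a formal charge. The step drawn here, read from left to right, is a 1,3-dipolar cycloaddition of an azimine to an alkyne. How high is the saddle point of this step? What becomes of that height when the level of theory changes on the same geometries? What does a solvent continuum do to it? And where does the step lead? Unless something else is named, an energy here is an electronic energy at ωB97M-V/def2-TZVP on geometries from B3LYP-D3(BJ)/def2-SVP in the gas phase, and a barrier is counted from the separated molecules. The calculation assigns this saddle point a barrier in electronic energy above the separated molecules at ωB97M-V/def2-TZVP//B3LYP-D3(BJ)/def2-SVP in the gas phase that comes to 24.2 kcal/mol. The same saddle point can be quoted at other levels, with every geometry held fixed. On the geometries optimised at B3LYP-D3(BJ)/def2-SVP, the saddle point's and those of the minima on both sides, the barrier in electronic energy above the separated molecules in the gas phase comes to 19.7 kcal/mol at B3LYP-D3(BJ)/def2-SVP, 19.2 kcal/mol at PBE0-D3(BJ)/def2-SVP, 21.3 kcal/mol at PBE0-D3(BJ)/def2-TZVP and 24.2 kcal/mol at ωB97M-V/def2-TZVP. Each level can also be set against the one that produced the geometries. Going from B3LYP-D3(BJ)/def2-SVP to PBE0-D3(BJ)/def2-SVP//B3LYP-D3(BJ)/def2-SVP, in electronic energy in the gas phase, moves the barrier, counted from the separated molecules, by 0.5 kcal/mol, which counts as about the same. Going from B3LYP-D3(BJ)/def2-SVP to PBE0-D3(BJ)/def2-TZVP//B3LYP-D3(BJ)/def2-SVP, in electronic energy in the gas phase, raises the barrier, counted from the separated molecules, by 1.6 kcal/mol. Solvent enters last, through two continuum models for each of two solvents. Going from the gas phase to a conductor-like polarizable continuum model of acetonitrile at B3LYP-D3(BJ)/def2-SVP, in electronic energy, lowers the barrier, counted from the separated molecules, by 1.4 kcal/mol. Going from the gas phase to the SMD (solvation model based on density) continuum model of acetonitrile at B3LYP-D3(BJ)/def2-SVP, in electronic energy, lowers the barrier, counted from the separated molecules, by 2.8 kcal/mol. The second solvent receives the same pair of models. Going from the gas phase to a conductor-like polarizable continuum model of toluene at B3LYP-D3(BJ)/def2-SVP, in electronic energy, moves the barrier, counted from the separated molecules, by 0.7 kcal/mol, which counts as about the same. Going from the gas phase to the SMD (solvation model based on density) continuum model of toluene at B3LYP-D3(BJ)/def2-SVP, in electronic energy, lowers the barrier, counted from the separated molecules, by 1.2 kcal/mol. The remaining question concerns the other end of the path, where the five-membered ring stands closed. The step has a reaction energy of -53.2 kcal/mol in electronic energy between the minima at the two ends of the path at B3LYP-D3(BJ)/def2-SVP in the gas phase. The step also has a reaction energy of -54.9 kcal/mol in electronic energy between the minima at the two ends of the path at ωB97M-V/def2-TZVP//B3LYP-D3(BJ)/def2-SVP in the gas phase.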